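`Fc1c(F)c(F)c([C:6]([CH:9]=[C:1]=[O:7])=[O:2])c(F)c1F.CO[C:3]#[CH:4]>>CO[c:3]1[o:2][c:6](-c2c(F)c(F)c(F)c(F)c2F)[cH:9][c:1](=[O:7])[cH:4]1`

`c1cncc([C:6]([CH:9]=[C:1]=[O:7])=[O:2])c1.CO[C:3]#[CH:4]>>CO[c:3]1[o:2][c:6](-c2cccnc2)[cH:9][c:1](=[O:7])[cH:4]1`

The pair shown is made of two reactions of a single class: each time, from left to right as drawn, a [4+2] cycloaddition of an alpha-oxoketene with an alkyne to a 4H-pyran-4-one.

Both the pentafluorophenyl member and the 3-pyridyl member have the same alkyne on the left-hand side: methoxyacetylene, with the methoxy group on C3 and a hydrogen on C4. Beside it stands an alpha-oxoketene, in which the ketone carbon C6, double-bonded to O2, is joined to C9, and C9 is double-bonded to the ketene carbon C1, which carries O7. The right-hand side of each member is one molecule, built around a six-membered ring with one oxygen in it. That ring runs from O2 through C3, C4, C1, C9 and C6 back to O2. Two bonds form, O2-C3 and C1-C4, in both members, and no drawn bond is broken. O2-C6 drops to a single bond, C9-C1 drops to a single bond, C3-C4 drops to a double bond, and C6-C9 rises to a double bond. The one group changed is the group on C6: pentafluorophenyl in the pentafluorophenyl member, 3-pyridyl in the 3-pyridyl member. On the left-hand side it sits on the ketone carbon C6, an atom whose bonds to O2 and C9 change. On the right-hand side it sits on C6 as a ring carbon between O2 and C9, and O2 is one end of the new bond O2-C3.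

One definition serves both members: right-hand side less left-hand side, taken between the separate, relaxed molecules of the two sides; which member has the lower, that is the more negative, reaction energy is said only for differences above 1.0 kcal/mol; the reaction energies compared are electronic ones, for the gas phase; structures are not part of the comparison: reactants and products are those optimised at B3LYP-D3(BJ)/def2-SVP for both levels.

The pentafluorophenyl member's reaction energy at M06-2X/def2-TZVP amounts to -70.7 kcal/mol, the 3-pyridyl member's to -69.9 kcal/mol; the two differ by 0.8 kcal/mol: too close to call.

The pentafluorophenyl member has a reaction energy of -71.3 kcal/mol at ωB97M-V/def2-TZVP, the 3-pyridyl member one of -70.1 kcal/mol, so that the pentafluorophenyl member lies 1.2 kcal/mol lower.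

The 3-pyridyl member's reaction energy less the pentafluorophenyl member's equals the energy of an exchange on paper, in which the 3-pyridyl member's reaction runs forwards and the pentafluorophenyl member's backwards.

The step from M06-2X/def2-TZVP to ωB97M-V/def2-TZVP changes the reaction energy of the pentafluorophenyl member by -0.6 kcal/mol and that of the 3-pyridyl member by -0.2 kcal/mol; the difference between the two changes by 0.4 kcal/mol, from +0.8 kcal/mol to +1.2 kcal/mol.

Within the class (335 counted pairs from 231 reactions), a pair's difference changes by a median of 0.3 kcal/mol, against 0.5 kcal/mol for a reaction energy alone, both as sizes; in eight pairs out of ten the change is 0.6 kcal/mol or less; a lower member is named at M06-2X/def2-TZVP in 215 pairs; at ωB97M-V/def2-TZVP that member stays lower in 203, gives way in none, and the call is too close in 12; this pair was itself counted for the class.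

In the case of one more pair from this class, carry the difference at M06-2X/def2-TZVP over unchanged; eight times out of ten the difference at ωB97M-V/def2-TZVP lies within 0.6 kcal/mol of that; of the 215 ranked pairs the ranking survives in 203; a difference changes by 0.3 kcal/mol in the median, a reaction energy on its own shifts by 0.5 kcal/mol: more, though not twice as much; the accuracy of either level is not what these counts test.

This pair: a change of 0.4 kcal/mol in the difference, within the 0.6 kcal/mol that covers eight pairs in ten; no ranking can be given at M06-2X/def2-TZVP; at ωB97M-V/def2-TZVP the pentafluorophenyl member is the lower.

How often such an estimate holds was counted on some computed cases of the class; for further cases it may hold less often.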